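Read off the drawing, the reactant `C/[C:9](=N/[CH:6]=[CH:4]\C)[N:1](N)N` is one chain. C9 carries a methyl group, a double bond to the chain nitrogen, and a single bond to N1, which itself bears two amino groups. The chain nitrogen is bonded to C6, and C6 is double-bonded to C4, which carries the other methyl group. In the product `C[C:9]1=N[CH:6]1[CH:4](C)[N:1](N)N`, C9, the chain nitrogen and C6 make a three-membered ring with the carbon-nitrogen double bond inside it. C4 sits outside the ring as a saturated carbon holding its methyl group and N1.

Setting the two drawings side by side gives the list of changes. C9-C6 forms and closes the small ring. N1-C4 forms. N1-C9 breaks. C6-C4 drops to a single bond. The four reacting atoms N1, C9, C6 and C4 make a ring of four atoms at the saddle point.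

A forecaster who saw only the structures reasoned that a four-centre shift of this kind would be geometrically awkward. It reasoned that the double bond between C6 and C4, the imine double bond at C9 and the bond from C9 to N1 would all have to reorganise in one motion, though it was mistaken to count the imine bond among the changes, as that bond is double in both drawings. The forecaster thought that the methyl groups would give hardly any electronic help, and that N1 with its two amino groups would be a poor leaving group. The forecaster argued that the small ring with a double bond inside it should make the product costly, so the barrier was expected to be high. For the two new bonds, the forecaster reasoned that C9 and C6 should close readily because they are linked through the imine nitrogen. It thought that N1 would have a greater distance to cover and would meet a carbon with no marked polarity, so C9-C6 was expected to be the more advanced and N1-C4 the longer contact.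

Now the geometry of the transition state. The calculation gives C9-C6 at 1.56 Å and N1-C4 at 2.26 Å and N1-C9 at 1.58 Å at the transition state. On the ring-closing bond: the forecast of 1.98 Å for C9-C6 came out 0.42 Å too long. On the contact of the migrating nitrogen: the forecast of 2.18 Å for N1-C4 came out 0.08 Å too short, which counts as a hit.

How much bonding goes with these lengths? A word on the measures used: bond orders are Wiberg bond orders in the IAO basis and charges are IAO charges, at B3LYP-D3(BJ)/def2-SVP on the data set's geometries. On how far each bond has come, the calculation finds that C9-C6 has made 72% of its change in bond order at the transition state, and N1-C4 has made 26% of its change in bond order. For the bond that has to go, N1-C9 has made 21% of its change in bond order. On the two new bonds: the blind forecast that C9-C6 would be further along than N1-C4 at the transition state holds: at the transition state, N1-C4 is less advanced than C9-C6. The former double bond shows a bond order of 1.24 for C6-C4 at the transition state. On the saddle point as a whole, the three forming and breaking bonds have made 40% of their change in bond order on average, and the calculation gives a synchronicity of 0.59 at the transition state.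

How high does all this sit? A word on conventions: energies are given in electronic energy at B3LYP-D3/TZVP in the gas phase, unless something else is named, and a barrier is counted from the reactant as the data set optimised it on its own. The RGD1 data set reports no path followed from this saddle point at a DFT level; it assigned the saddle point to this reaction with a trained classifier; the energies, at B3LYP-D3/TZVP, are the set's own, and the bond orders and charges are ours, at B3LYP-D3(BJ)/def2-SVP on the set's geometries. The calculation gives a barrier in electronic energy at B3LYP-D3/TZVP in the gas phase (above the reactant as the data set optimised it on its own) that comes to 87.6 kcal/mol. On the height of the barrier: the blind forecast of 56.0 kcal/mol for the barrier in electronic energy at B3LYP-D3/TZVP in the gas phase (above the reactant as the data set optimised it on its own) came out 31.6 kcal/mol too low. Comparing the two sides, the calculation gives a 26.5 kcal/mol reaction energy in electronic energy at B3LYP-D3/TZVP in the gas phase (between the molecules of the two sides, each as the data set optimised it on its own). For the way back from the azirine product the calculation gives a reverse barrier of 61.1 kcal/mol in electronic energy at B3LYP-D3/TZVP in the gas phase (above the product as the data set optimised it on its own).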